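`C[c:6]1[n:4][n:1][cH:11][n:3][n:8]1.COC[C:9](C(=O)OC)=[CH2:2]>>COC[C@:9]1(C(=O)OC)[C@H:11]2[N:1]=[N:4][C@:6](C)([N:8]=[N:3]2)[CH2:2]1`

`C[c:6]1[n:4][n:1][cH:11][n:3][n:8]1.COC(=O)[C:9](OC(C)=O)=[CH2:2]>>COC(=O)[C@@:9]1(OC(C)=O)[C@@H:11]2[N:1]=[N:4][C@@:6](C)([N:8]=[N:3]2)[CH2:2]1`

The two reactions shown share their class: either one, taken from left to right as drawn, is a Diels-Alder reaction of an azine with an alkene or allene.

One swap separates the two: the group on C9 is methoxymethyl in the methoxymethyl member and acetoxy in the acetoxy member. In the methoxymethyl member, C9 is bonded to the methylene carbon of the group, and the ether oxygen stands two bonds from C9. In the acetoxy member, C9 is bonded straight to an oxygen, and that oxygen carries the acetyl carbonyl.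

Left-hand side, both members: two molecules. One is the six-membered ring C6, N4, N1, C11, N3, N8, with four nitrogens and two carbons, a methyl group on C6 and a hydrogen on C11. The other is an alkene with C2 as its methylene end and C9 carrying the methyl ester and the varied group.

Right-hand side, both members: one bridged bicyclic molecule. C6-C2 forms and C11-C9 forms, two new bonds between the two molecules of the left-hand side. C2-C9 drops to a single bond. Of the old ring bonds, N8-N3 and N4-N1 are double on the right-hand side, while C6-N8, C6-N4, N3-C11 and N1-C11 are single. C6 and C11 are bridgeheads, joined by three two-atom bridges: N4-N1, N8-N3 and C2-C9.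

On both sides the varied group sits directly on C9, an atom whose bonds change. On the right-hand side that puts it on one end of the new bond C11-C9.

Neither the kind of energy nor the medium changes: each number is an electronic reaction energy in the gas phase; structures are not part of the comparison: reactants and products are those optimised at B3LYP-D3(BJ)/def2-SVP for both levels; reaction energies are ranked with their signs, the more negative being the lower, and not ranked at 1.0 kcal/mol or less apart; both reaction energies are defined alike: the difference between the separate, relaxed molecules of the two sides, with the left-hand side subtracted.

The methoxymethyl member has a reaction energy of -21.4 kcal/mol at B3LYP-D3(BJ)/def2-SVP, the acetoxy member one of -20.2 kcal/mol: a difference of 1.2 kcal/mol, and the methoxymethyl member lies lower.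

The methoxymethyl member's reaction energy at ωB97M-V/def2-TZVP amounts to -24.9 kcal/mol, the acetoxy member's to -24.4 kcal/mol: a difference of 0.5 kcal/mol, too close to call.

Subtracting the methoxymethyl member's reaction energy from the acetoxy member's gives the energy of a formal exchange: the acetoxy member's reaction forwards, the methoxymethyl member's backwards.

The step from B3LYP-D3(BJ)/def2-SVP to ωB97M-V/def2-TZVP changes the reaction energy of the methoxymethyl member by -3.5 kcal/mol and that of the acetoxy member by -4.2 kcal/mol; that takes the difference from +1.2 kcal/mol to +0.5 kcal/mol: a change of 0.7 kcal/mol.

For 319 counted pairs from 277 reactions of the class, 0.6 kcal/mol is the median size of a difference's change, 3.7 kcal/mol that of a reaction energy's shift; in eight pairs out of ten the change is 1.2 kcal/mol or less; of 233 pairs with a lower member at B3LYP-D3(BJ)/def2-SVP, that member is still the lower at ωB97M-V/def2-TZVP in 198, the other one in 1, and the call is too close in 34; this pair is one of the pairs counted for the class.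

If a further pair from the class is to be judged, estimate the difference at ωB97M-V/def2-TZVP by the one at B3LYP-D3(BJ)/def2-SVP; eight times out of ten the two lie within 1.2 kcal/mol; in 198 of the 233 ranked pairs the lower member stays the same; one reaction energy alone shifts by 3.7 kcal/mol in the median, at least double the 0.6 kcal/mol of a difference; the counts compare one setting with the other and give no verdict on either level.

For this pair the rule is off by 0.7 kcal/mol, a miss within the 1.2 kcal/mol that covers eight pairs in ten; the ranking that can be given at B3LYP-D3(BJ)/def2-SVP, with the methoxymethyl member lower, is too close to call at ωB97M-V/def2-TZVP.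

How often such an estimate holds was counted on some computed cases of the class; for further cases it may hold less often.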